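Let us start with what stands on the board. The reactant is `C[CH2:2]/[C:3](N)=[N:9]\[C:7](N)=[CH2:5]`. C3 carries an amino group and the ethyl group, whose methylene carbon is C2. C3 is doubly bonded to N9, and N9 is singly bonded to C7. C7 carries an amino group of its own and the terminal methylene C5, drawn as a double bond. The product is `C[CH2:2][CH2:5]/[C:7](N)=[N:9]\[C-:3]=[NH2+]`. There C2 sits on C5, which makes a propyl chain on C7, and C3 is left with only N9 and its nitrogen substituent, drawn with a negative formal charge on the carbon beside a positive one on that nitrogen.

So the bookkeeping is brief. C2-C3 breaks and C2-C5 forms. In the drawings C7-C5 and C3-N9 drop to single bonds, and C7-N9 and the bond from C3 to its amino nitrogen rise to double bonds. The ethyl carbon travels from one end of the chain C3, N9, C7, C5 to the other.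

What would one expect from the drawings alone? The forecaster reasoned that turning C3 into a carbene-like centre should cost a great deal of energy. It reasoned that the step should therefore run strongly against the energy, so that the transition state would be late. The forecaster thought that C2 would make a poor bridging centre, since it is a primary saturated carbon with no stabilising substituent. It expected the old bond to C3 to stretch before C2 swings across and the new bond to C5 closes. The forecaster pictured a path in two stages over a single saddle. The forecaster judged that the barrier should equal the energy cost of the step plus an extra for the bridging geometry.

Now we walk the path, and we need two conventions. On energies: barriers are counted from the minimum at the reactant end of the path; unless something else is named they are given in electronic energy, in the gas phase, at B3LYP-D3(BJ)/def2-SVP. On the bonds: by bond order is meant the Wiberg bond order in the IAO basis, by charge the IAO charge.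

We look at the reactant end, with our eyes on where C2 stands relative to its two partners. 3% into the stretch of the path in which the bonds change, the electronic energy at B3LYP-D3(BJ)/def2-SVP in the gas phase stands at 34.9 kcal/mol above the minimum at the reactant end of the path; C2-C5 is 2.63 Å long (bond order 0.02), C2-C3 is 1.80 Å long (0.88).

Where is the top of the path? The calculation places the saddle point with a barrier in electronic energy above the minimum at the reactant end of the path at B3LYP-D3(BJ)/def2-SVP in the gas phase that comes to 78.7 kcal/mol. A single-point energy on the same geometry yields a barrier in electronic energy above the minimum at the reactant end of the path at ωB97M-V/def2-TZVP//B3LYP-D3(BJ)/def2-SVP in the gas phase that comes to 83.8 kcal/mol. On the height, then, the blind forecast of 55.0 kcal/mol for the barrier in electronic energy above the minimum at the reactant end of the path at B3LYP-D3(BJ)/def2-SVP in the gas phase was 23.7 kcal/mol too low.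

Next we ask where on the path that summit sits. The transition state lies at 55% of the stretch of the path in which the bonds change. The blind forecast that the transition state would be late does not hold: judged by how far the bond changes have come, the transition state is central.

What about the sequence of the two carbon-carbon bonds? C2-C3 is half changed at 49% of the stretch of the path in which the bonds change, and C2-C5 is half changed at 57% of that stretch. As to which goes ahead, the blind forecast that C2-C3 would change before C2-C5 along the path has the numbers leaning in its favour: they put C2-C3 ahead, though not by enough on every measure for a firm call.

The form of the path is a separate matter: the forecast that the path would run in two stages does not hold: the path runs in one stage.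

We finish at the product end and look again at the two distances from C2. 96% into the stretch of the path in which the bonds change, the electronic energy at B3LYP-D3(BJ)/def2-SVP in the gas phase stands at 50.9 kcal/mol above the minimum at the reactant end of the path; C2-C5 is 1.70 Å long (bond order 0.94), C2-C3 is 2.51 Å long (0.06).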